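The reactant end of the path is a complex of two partners, and they share no bond yet. The step as drawn, with labels on the reacting atoms, is `CC(C)/[CH:7]=[S+:3]/[O-:8].CN(C)C(=O)[CH:9]=[CH2:2]>>CC(C)[C@@H:7]1[S:3][O:8][C@H:9](C(=O)N(C)C)[CH2:2]1`. The step drawn here, read from left to right, is a 1,3-dipolar cycloaddition of a sulfine (a thiocarbonyl oxide) to an alkene.

In the left-hand partner, C7 carries a hydrogen and the isopropyl group and is doubly bonded to S3. S3 bears the formal positive charge, and O8, singly bonded to S3, bears the formal negative charge. In the right-hand partner, the methylene end C2 is doubly bonded to C9, and C9 carries the dimethylcarbamoyl group. Two bonds form. C7-C2 joins the carbon with the isopropyl group to the methylene end, and O8-C9 joins the oxygen to the carbon with the dimethylcarbamoyl group. C7-S3 drops to a single bond, and C2-C9 drops to a single bond. The drawn product holds a ring of five atoms, running C7, S3, O8, C9, C2 and back to C7, and its drawing carries no formal charges.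

The transition state here is endo, and s-cis at the carbonyl group on C9. Endo means that the dimethylcarbamoyl group on the alkene points to the side of the dipole's middle atom.

Throughout, barriers are counted from the complex of the two partners; unless something else is named they are given in electronic energy, in the gas phase, at B3LYP-D3(BJ)/def2-SVP, and the bond orders are of Wiberg's kind, in the IAO basis.

Where does the transition state lie? The transition state lies at 42% of the stretch of the path in which the bonds change. Judged by how far the bond changes have come, the transition state is early. In that structure the atoms to read are C7 and C2, then O8 and C9. At 42% of the stretch of the path in which the bonds change the electronic energy at B3LYP-D3(BJ)/def2-SVP in the gas phase is 11.8 kcal/mol above the complex of the two partners, with C7-C2 at 2.06 Å (bond order 0.48), O8-C9 at 2.36 Å (0.23). Which of the two new bonds stands further along at this point? C7-C2 is further along than O8-C9 at the transition state. The saddle point carries a barrier of 11.8 kcal/mol in electronic energy above the complex of the two partners at B3LYP-D3(BJ)/def2-SVP in the gas phase. Beside it stands a barrier of 19.9 kcal/mol in electronic energy above the complex of the two partners at ωB97M-V/def2-TZVP//B3LYP-D3(BJ)/def2-SVP in the gas phase.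

Do C7-C2 and O8-C9 change together or one after the other? Along the path C7-C2 changes before O8-C9. C7-C2 is half changed at 43% of the stretch of the path in which the bonds change, and O8-C9 is half changed at 68% of that stretch. The path has a single stage.

C7-C2 and O8-C9 are again the bonds to look at: at 97% of the stretch of the path in which the bonds change the electronic energy at B3LYP-D3(BJ)/def2-SVP in the gas phase is 21.0 kcal/mol below the complex of the two partners, with C7-C2 at 1.56 Å (bond order 0.98), O8-C9 at 1.60 Å (0.85). The point at 97% of that stretch is not the path's end: its energy stands 13.7 kcal/mol above the minimum at the product end of the path. The calculated profile has a reaction energy of -34.7 kcal/mol in electronic energy between the minima at the two ends of the path at B3LYP-D3(BJ)/def2-SVP in the gas phase. Oxidised sulfur needs a larger basis than def2-SVP. With the geometries unchanged, a better level, ωB97M-V/def2-TZVP, gives this step a reaction energy of -28.7 kcal/mol.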